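`c1ccc([C:10]([CH:2]=[C:7]=[O:1])=[O:9])cc1.C[C:6](CF)=[O:5]>>C[C@@:6]1(CF)[O:9][C:10](c2ccccc2)=[CH:2][C:7](=[O:1])[O:5]1`

`FC(F)(F)[C:10]([CH:2]=[C:7]=[O:1])=[O:9].C[C:6](CF)=[O:5]>>C[C@@:6]1(CF)[O:9][C:10](C(F)(F)F)=[CH:2][C:7](=[O:1])[O:5]1`

Taken from left to right as drawn, the one reaction is a [4+2] cycloaddition of an alpha-oxoketene with a carbonyl compound to a 1,3-dioxin-4-one and so is the other.

The two drawings differ in one group on C10: a phenyl group in the phenyl member, a trifluoromethyl group in the trifluoromethyl member. On the left-hand side of each member stand two molecules. One is the alpha-oxoketene, a chain in which O1 is double-bonded to C7, C7 is double-bonded to C2, C2 is joined to C10, and C10 carries the carbonyl oxygen O9 along with the varied group. The other is the same ketone in both members, with O5 double-bonded to C6, and a methyl group and a fluoromethyl group on C6. On the right-hand side stands one molecule, a six-membered ring of C6, O9, C10, C2, C7 and O5, with O1 outside the ring on C7. Two bonds form, O9-C6 and C7-O5, and they join the two molecules into this ring. C10-C2 rises to a double bond. O9-C10 drops to a single bond, C2-C7 drops to a single bond, and C6-O5 drops to a single bond. No connection between atoms is gone. The varied group stands on C10 on both sides, and C10 is itself an atom whose bonds change: on the left-hand side it is a carbonyl carbon, on the right-hand side a ring carbon next to O9, where one of the new bonds ends.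

Reactants and products keep their gas-phase structures, and the solvent model is applied to these in a single-point calculation; both reaction energies are defined alike: the difference between the separate, relaxed molecules of the two sides, with the left-hand side subtracted; neither the kind of energy nor the level changes: each number is an electronic reaction energy at B3LYP-D3(BJ)/def2-SVP; lower means further towards the negative; at 1.0 kcal/mol or less apart, two reaction energies are too close to call.

In the gas phase the phenyl member shows a reaction energy of -32.1 kcal/mol, the trifluoromethyl member one of -29.9 kcal/mol; the difference comes to 2.2 kcal/mol, and the lower value belongs to the phenyl member.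

The phenyl member has a reaction energy of -29.7 kcal/mol in a conductor-like polarizable continuum model of acetonitrile, the trifluoromethyl member one of -27.2 kcal/mol, so that the phenyl member lies 2.5 kcal/mol lower.

The difference, the trifluoromethyl member's reaction energy less the phenyl member's, is itself a reaction energy: that of a formal exchange, the trifluoromethyl member's reaction run forwards and the phenyl member's run backwards.

Putting the conductor-like model of acetonitrile in place of the gas phase shifts the phenyl member's reaction energy by +2.4 kcal/mol and the trifluoromethyl member's by +2.7 kcal/mol: the difference goes from +2.2 kcal/mol to +2.5 kcal/mol, a change of 0.3 kcal/mol.

For 824 pairs from 468 reactions of the class, signs aside, the median is 1.7 kcal/mol for a reaction energy's shift and 0.5 kcal/mol for a difference's change, and 1.1 kcal/mol bounds the change in eight pairs out of ten; a lower member can be named in the gas phase in 551 pairs: in the conductor-like model of acetonitrile the same member is lower in 502, the other in 1, and the call is too close in 48; this pair is part of that count.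

For a pair of the class that was not counted, estimate the difference in the conductor-like model of acetonitrile by the one in the gas phase; eight times out of ten the two lie within 1.1 kcal/mol; in 502 of the 551 ranked pairs the lower member stays the same; one reaction energy alone shifts by 1.7 kcal/mol in the median, at least double the 0.5 kcal/mol of a difference; agreement between the two settings is counted; the accuracy of the continuum model is a separate matter.

This pair: a change of 0.3 kcal/mol in the difference, within the 1.1 kcal/mol that covers eight pairs in ten; and the phenyl member keeps the lower reaction energy from the gas phase to the conductor-like model of acetonitrile.

How often such an estimate holds was counted on some computed cases of the class; for further cases it may hold less often.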